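I see two molecules, `C=CC` and `[H]/N=C\O`, and one product, `[H]/N=C\CC(C)O`. The forecaster thought at once of a four-centred addition of a single bond across a double bond. I write the labelled reaction down to keep the atoms straight: `C[CH:7]=[CH2:1].[H]/N=[CH:9]\[OH:3]>>[H]/N=[CH:9]\[CH2:1][CH:7](C)[OH:3]`.

What must change? C1-C9 forms. C7-O3 forms. C9-O3 breaks. C7-C1 drops to a single bond. The reacting atoms C1, C7, O3 and C9 make a ring of four atoms at the saddle point. Good, that much I read off the drawings.

Now the forecast. The forecaster reasoned that overlap at all four centres at once could not be had cleanly, so the barrier should be high. The forecaster pictured C9 as electrophilic, with its nitrogen pulling density. It reasoned that C1 would therefore come closest to C9. The forecaster thought the methyl group on C7 would support positive charge there, so the oxygen should attach to that carbon. The forecaster judged the hydroxyl oxygen a reluctant leaving group and a weak nucleophile toward C7. The C7-O3 distance was therefore expected to be the longer of the two new contacts. The forecaster assumed that the breaking would be partly done and both new bonds partly made. It reasoned that the reaction energy would be mildly negative, so the transition state should sit near the middle.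

I commit to that picture and turn to the calculation.

The RGD1 data set reports no path followed from this saddle point at a DFT level; it assigned the saddle point to this reaction with a trained classifier. The saddle point and the energies are the set's: electronic energies at B3LYP-D3/TZVP in the gas phase, each side as the set optimised it, each molecule on its own. Ours, at B3LYP-D3(BJ)/def2-SVP on the set's geometries, are the bond orders (Wiberg, IAO basis) and the IAO charges.

Geometry comes before anything else. The calculation gives 1.73 Å for C1-C9 and 1.99 Å for C7-O3 and 1.66 Å for C9-O3 at the transition state. I set the two bonds to oxygen side by side: C9-O3 at the transition state, 1.66 Å, is shorter than C7-O3, 1.99 Å.

Next the bond orders of the two new bonds: the bond order of C1-C9 at the transition state, 0.67, is larger than that of C7-O3, 0.37. The calculation also gives C9-O3 with a bond order of 0.60 at the transition state and C7-C1 with a bond order of 1.23.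

How far has each bond come? On the new carbon-carbon bond: C1-C9 has made 67% of its change in bond order. On the new carbon-oxygen bond: C7-O3 has made 39% of its change in bond order. On the breaking bond: C9-O3 has made 44% of its change in bond order. On the mean: the three forming and breaking bonds have made 50% of their change in bond order on average. The calculation adds a synchronicity of 0.83 at the transition state.

Where does the charge sit in the ring? The calculation puts 0.19 e on C9 at the transition state and -0.56 e on O3. On the alkene carbons it puts 0.08 e on C7 and -0.33 e on C1.

Now the energies. The calculation gives a barrier above the separate reactants that comes to 57.8 kcal/mol. For the whole step it gives a reaction energy of -13.3 kcal/mol. For the way back it gives a 71.1 kcal/mol reverse barrier above the product.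

I go through the verdicts one at a time. On the carbon-carbon distance: the blind forecast of 2.05 Å for C1-C9 at the transition state came out 0.32 Å too long. On the carbon-oxygen distance: the forecast of 2.20 Å for C7-O3 came out 0.21 Å too long. On the position of the saddle point: the blind forecast that the transition state would be central holds: this is a central transition state. On the height: the blind forecast of 60.0 kcal/mol for the barrier came out 2.2 kcal/mol too high.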